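A: In `C/[N:5]=[C:7](\[O:9]C)[C:4](C)=[C:3]=[O:8]>>C[N:5]=[C:7]=[C:4](C)[C:3]([O:9]C)=[O:8]` the bond O9-C3 has to form and the bond O9-C7 has to break.

B: So the methoxy oxygen changes carbon. Where does it start?

A: On C7, the central carbon of the imidate unit. C7 carries O9, is double-bonded to N5, which bears a methyl group, and is single-bonded to C4.

B: And the other end?

A: C4 bears the second methyl group and is double-bonded to C3, and C3 is double-bonded to O8. C4, C3 and O8 are a ketene unit.

B: So C7 and C3 are both neighbours of C4, and they share no bond with each other. O9 has to pass from one neighbour of C4 to the other. What does C3 look like at the end?

A: As drawn in the reactant, C3 has two neighbours, C4 and O8. In the product it has three: C4, O8 and O9. That is the carbon of a methyl ester.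

B: And C7 loses O9 and keeps N5 and C4, so it goes from three neighbours to two. How do the bonds along the chain respond?

A: C7-C4 rises to a double bond, and C4-C3 drops to a single bond in the same step. N5-C7 is drawn double on both sides, and so is C3-O8.

B: Which leaves what?

A: The product `C[N:5]=[C:7]=[C:4](C)[C:3](=[O:8])[O:9]C`, in which N5, C7 and C4 form the cumulated chain of a ketenimine, with the ester group on C4. The methyl groups on N5, C4 and O9 keep their bonds throughout.

B: No structure was relaxed in a solvent: each number there rests on single points at the gas-phase geometries and is set against the gas phase; energies are electronic, at B3LYP-D3(BJ)/def2-SVP, the barrier counted from the minimum at the reactant end of the path; 0.5 kcal/mol or less counts as about the same.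

A: The calculation finds for this shift a barrier of 19.4 kcal/mol in the gas phase.

B: In the conductor-like model acetonitrile lowers the barrier by 0.8 kcal/mol and toluene lowers it by 0.4 kcal/mol: the second counts as about the same as in the gas phase.

A: In SMD acetonitrile lowers the barrier by 0.8 kcal/mol and toluene lowers it by 0.5 kcal/mol: the second counts as about the same as in the gas phase.

B: For each solvent the two continuum models, the conductor-like one and SMD, give barriers within 0.5 kcal/mol of each other.

A: The charges are IAO charges.

B: The labelled atoms are the imine nitrogen N5, the carbons C7, C4 and C3, the terminal oxygen O8 and the methoxy oxygen O9: O9-C3 forms, O9-C7 breaks, C7-C4 rises to a double bond and C4-C3 drops to a single bond.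

A: Signs aside, the labelled atoms bear about as much charge at the transition state as at the reactant end of the path. In every 100 steps computed alike whose labelled atoms bear about as much charge, signs aside, at the transition state, acetonitrile in the conductor-like model lowers the barrier in 47, raises it in 18 and leaves it about the same in 35: this step belongs to the 47 with the lower barrier; in SMD acetonitrile lowers this step's barrier.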